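`[H]/N=[C:5](/N)[C:2](=O)[NH:3][C:1](C)=O`

Between reactant and products one bond, C1-C5, forms, and two bonds, C2-C5 and N3-C1, break. The whole step is `[H]/N=[C:5](/N)[C:2](=O)[NH:3][C:1](C)=O>>[H]/N=[C:5](\N)[C:1](C)=O.O=[C:2]=[NH:3]`.

What sits on the reacting atoms? In the reactant C5 is the amidine carbon, carrying an imino nitrogen and an amino group, and it is bonded to the carbonyl carbon C2. C2 is bonded to N3, and N3 to the acetyl carbon C1, which bears a methyl group and its own oxygen. So C5, C2, N3 and C1 stand in a chain, and the new bond joins its two outer atoms. At the saddle point the reacting atoms form a ring of four. The products are the acetyl amidine `[H]/N=C(\N)C(C)=O` and `[NH:3]=[C:2]=O`, which is built from C2, N3 and the oxygen on C2.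

Bond orders (Wiberg, IAO basis) and IAO charges are ours, at B3LYP-D3(BJ)/def2-SVP on the geometries of the RGD1 data set. The saddle point and the energies are that set's own: electronic energies at B3LYP-D3/TZVP in the gas phase, each side as the set optimised it, each molecule on its own. The set assigned the saddle point to this reaction with a trained classifier, and it reports no path followed from it at a DFT level.

How long are the three bonds at the saddle point? The optimised structure has 1.91 Å for C1-C5 and 2.13 Å for C2-C5 and 1.63 Å for N3-C1 at the transition state.

How far has each bond come? By the bond orders, C1-C5 stands at 53% of its change in bond order, C2-C5 stands at 72% of its change in bond order, and N3-C1 stands at 40% of its change in bond order.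

Which of the two breaking bonds has changed further? Here C2-C5 is further along than N3-C1 at the transition state, because the bond order of N3-C1 at the transition state, 0.65, is larger than that of C2-C5, 0.26.

What of the bond that stays inside the small product? The calculation finds a bond order of 1.49 for N3-C2 at the transition state.

Which side does the saddle point look like? On the whole on average the three forming and breaking bonds stand at 55% of their change in bond order, and the saddle point is central.

How high is the climb? The four-membered arrangement comes with a barrier of 77.2 kcal/mol above the reactant.

How do the two sides compare? The computed energies give a reaction energy of 17.5 kcal/mol.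

And the way back? Recombination of the two products meets a 59.6 kcal/mol reverse barrier above the separate products.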